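Notes to self on one cycloaddition and on what "the barrier" stands for. Start with the drawings. The dipole `COC(=O)[C:2]#[N+:1][N-:9]C` carries a methyl ester group on C2 and a methyl group on N9, with N1 between them bearing the formal positive charge and N9 the negative one. The alkyne `FC(F)(F)[C:5]#[CH:6]` has a trifluoromethyl group on C5 and only a hydrogen on C6. The two new bonds are C2-C5 and N9-C6, and the product `COC(=O)c1nn(C)cc1C(F)(F)F` is a five-membered ring in which the trifluoromethyl group ends up next to the carbon with the ester.

Before any numbers, the blind forecast. The forecaster reasoned that the ester pulls the dipole's frontier orbitals down and that the trifluoromethyl group does the same to the alkyne. It reasoned that neither partner would therefore act clearly as nucleophile or electrophile, so the climb should sit between the extremes. The forecaster thought the reactive dipole and the small terminal alkyne would help. It expected the trifluoromethyl group beside the ester carbon to add something to the climb. For the reaction energy, the forecaster argued that two pi bonds would be traded for two sigma bonds. It also expected an unstable dipole turning into a pyrazole to release a great deal of energy.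

One definition to have ready before the energies start. In the treatment of soft vibrations used further down, the entropy of each vibration is placed between the value of a harmonic oscillator and that of a free rotor, closer to the rotor the softer the vibration, and every other thermal term stays harmonic.

Convention for everything below: barriers are counted from the separated molecules; unless something else is named they are given in electronic energy, in the gas phase, at ωB97M-V/def2-TZVP//B3LYP-D3(BJ)/def2-SVP. At the saddle point, where the reacting atoms form a ring of five, the calculation finds a barrier of 4.8 kcal/mol in electronic energy above the separated molecules at ωB97M-V/def2-TZVP//B3LYP-D3(BJ)/def2-SVP in the gas phase. The blind forecast of 14.0 kcal/mol for the barrier in electronic energy above the separated molecules at ωB97M-V/def2-TZVP//B3LYP-D3(BJ)/def2-SVP in the gas phase came out 9.2 kcal/mol too high. Across the whole step there is a reaction energy in electronic energy between the separate, relaxed molecules of the two sides at ωB97M-V/def2-TZVP//B3LYP-D3(BJ)/def2-SVP in the gas phase that comes to -121.0 kcal/mol. On that quantity, the blind forecast of -72.0 kcal/mol for the reaction energy in electronic energy between the separate, relaxed molecules of the two sides at ωB97M-V/def2-TZVP//B3LYP-D3(BJ)/def2-SVP in the gas phase came out 49.0 kcal/mol too high.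

Now the same saddle point in other kinds of energy. With vibrations included, going from electronic energy to electronic energy with zero-point energy at B3LYP-D3(BJ)/def2-SVP in the gas phase moves the barrier, counted from the separated molecules, by 0.6 kcal/mol, which counts as about the same. One step on, going from electronic energy to enthalpy at B3LYP-D3(BJ)/def2-SVP in the gas phase moves the barrier, counted from the separated molecules, by 0.3 kcal/mol, which counts as about the same. Next, going from electronic energy to free energy (harmonic, 1 atm) at B3LYP-D3(BJ)/def2-SVP in the gas phase raises the barrier, counted from the separated molecules, by 13.0 kcal/mol, and the result is a barrier of 17.8 kcal/mol in free energy (harmonic, 1 atm) above the separated molecules at ωB97M-V/def2-TZVP//B3LYP-D3(BJ)/def2-SVP in the gas phase. With the soft vibrations handled as defined above, the step has a barrier of 18.5 kcal/mol in free energy (low modes after Grimme, 1 atm) above the separated molecules at ωB97M-V/def2-TZVP//B3LYP-D3(BJ)/def2-SVP in the gas phase. Changing the standard state as well leaves a barrier of 16.6 kcal/mol in free energy (low modes after Grimme, 1 M) above the separated molecules at ωB97M-V/def2-TZVP//B3LYP-D3(BJ)/def2-SVP in the gas phase.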